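`[F:9][C:1][F:2].CC(C)(OC(F)(F)F)[C:5]#[CH:3]`

Two bonds have to be made, C1-C3 and C1-C5, and none has to be broken, as drawn in `[F:9][C:1][F:2].CC(C)(OC(F)(F)F)[C:5]#[CH:3]>>CC(C)(OC(F)(F)F)[C:5]1=[CH:3][C@@:1]1([F:9])[F:2]`. The step drawn here, read from left to right, is an addition of a singlet carbene to an alkyne (a cyclopropene forms). The carbene carbon C1 carries two fluorine atoms, F9 and F2, and no other substituent. The alkyne is terminal: C3-C5 is its triple bond, C3 carries a hydrogen, and C5 carries a carbon with no hydrogen on it. That carbon holds two methyl groups and an oxygen atom, and the oxygen is bonded in turn to a trifluoromethyl group, which makes an ether link one carbon away from the alkyne. Both new bonds end at C1, one from each end of the triple bond. In the product, C1, C3 and C5 make a three-membered ring with C3-C5 as its double bond. C1 is now a ring carbon bearing both fluorine atoms, C3 a ring carbon bearing the hydrogen, and C5 a ring carbon bearing the ether-carrying carbon.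

Gas phase, electronic energies, barriers from the separated molecules; the geometries come from B3LYP-D3(BJ)/def2-SVP. The barrier of this step: 9.2 kcal/mol at B3LYP/def2-SVP; 5.1 kcal/mol at B3LYP-D3(BJ)/def2-SVP; the move, -4.1 kcal/mol. That move has a median of -4.4 kcal/mol in its class (82 steps computed alike) and runs from -5.2 kcal/mol to -3.6 kcal/mol in eight of ten: this step lies inside that span. What carries over to a next step computed alike is the barrier at B3LYP/def2-SVP plus the class's median, with an allowance of 0.8 kcal/mol, as an estimate of the barrier at B3LYP-D3(BJ)/def2-SVP: the sum lay that near in eight of ten or more of the steps counted. This step itself: 9.2 kcal/mol at B3LYP/def2-SVP against 5.1 kcal/mol at B3LYP-D3(BJ)/def2-SVP, 4.1 kcal/mol apart; with the median added 4.8 kcal/mol, 0.3 kcal/mol apart: within the allowance. This step is one of the 82 steps counted.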